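Which bonds have to be made and which broken in `C[c:9]1[n:1][cH:10][cH:4][n:5][n:6]1.CC(=O)[C:3](C)=[CH2:2]>>CC(=O)[C@@:3]1(C)[C@H:4]2[CH:10]=[N:1][C@:9](C)([N:6]=[N:5]2)[CH2:2]1`?

As drawn, from left to right, this step is a Diels-Alder reaction of an azine with an alkene.

Two bonds are new on the product side, C9-C2 and C4-C3. None breaks outright: every pair of atoms bonded on the left is still bonded on the right.

Which molecules meet? The azine is a six-membered ring of three carbon and three nitrogen atoms, carrying one methyl group. Its partner is an open-chain ketone with an alkene unit next to the carbonyl group.

What stands at the four reacting carbons? C9 lies between N1 and N6 and bears the methyl group of the azine. C4 lies between N5 and C10 and bears a hydrogen. C2 is the methylene end of the alkene. C3 bears a methyl group and the acetyl group.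

What becomes of the other bonds? C2-C3 drops to a single bond. C9-N6, N5-C4, C9-N1 and C10-C4 each drop to a single bond. N6-N5 rises to a double bond, and N1-C10 rises to a double bond.

What is the product? It is a bicyclic molecule: three bridges, N1-C10, N6-N5 and C2-C3, join C9 to C4. In it, C3 is bonded to four carbons: C2, C4, the methyl carbon and the acetyl carbon.

Electronic energies in the gas phase are used throughout; by reaction energy is meant the difference between the separate, relaxed molecules of the two sides; one set of geometries, optimised at B3LYP-D3(BJ)/def2-SVP, serves both levels.

This step's reaction energy reads -10.6 kcal/mol at B3LYP-D3(BJ)/def2-SVP and -15.9 kcal/mol at ωB97M-V/def2-TZVP: the reaction energy shifts by -5.3 kcal/mol.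

Among the 586 steps counted for this class, the shift has its median at -3.8 kcal/mol; -5.1 kcal/mol to -2.7 kcal/mol holds eight of ten; this step is among those counted and lies under that span.

For a further step in this class, take 3.8 kcal/mol off the value at B3LYP-D3(BJ)/def2-SVP, and the result estimates that step's reaction energy at ωB97M-V/def2-TZVP, give or take 1.3 kcal/mol, as far as that span reaches from the median; what the margin covers is the shift's spread among the counted steps, not the error of either level.

For this step the rule yields -10.6 kcal/mol less 3.8 kcal/mol, that is -14.4 kcal/mol, where ωB97M-V/def2-TZVP gives -15.9 kcal/mol, 1.5 kcal/mol away, outside the margin.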